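The question is what happens to the barrier and the transition state of `[CH2:3]=[CH2:6].C1CCC([C:10](=[O:7])[O:9][OH:8])C1>>[CH2:3]1[CH2:6][O:8]1.C1CCC([C:10]([OH:7])=[O:9])C1` when the cyclopentyl group on C10 is exchanged for a 4-fluorophenyl group, as in `O=C(OO)c1ccc(F)cc1`.

As drawn, that group sits on C10, the carbonyl carbon, and C10 is bonded to O7 and O9. The group stands on an atom that keeps all its neighbours, next to two oxygens that change partners. O8, bonded to O9 and H8, is the oxygen that moves to C3 and C6. C3-O8, C6-O8 and H8-O7 form, while O8-H8 and O8-O9 break. C3-C6 and C10-O7 drop to single bonds, and O9-C10 rises to a double bond. Ethylene is the same in both members.

The forecaster expected the barrier to depend on how electrophilic O8 would be and on how well O7 and O9 would carry the developing negative charge. It reasoned that the conjugated ring would spread that charge (a mistake, since resonance shares the charge between O7 and O9 and cannot carry it into a ring on C10) and that the para fluorine would add an inductive pull. The forecaster thought that the cyclopentyl group would push electron density toward the carbonyl and that it would offer no conjugation. The forecaster expected the 4-fluorophenyl member to have the lower barrier and also guessed the gap between the two.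

The level is ωB97M-V/def2-TZVP//B3LYP-D3(BJ)/def2-SVP in the gas phase, the energies are given in electronic energy and a barrier is counted from the separated molecules, unless something else is named. Concerning the direction of the effect, the blind forecast that the 4-fluorophenyl member would have the lower barrier holds: the barrier in electronic energy above the separated molecules at ωB97M-V/def2-TZVP//B3LYP-D3(BJ)/def2-SVP in the gas phase for the cyclopentyl member, 26.8 kcal/mol, is higher than that for the 4-fluorophenyl member, 24.8 kcal/mol. The blind forecast of 1.5 kcal/mol for the gap by which the 4-fluorophenyl member would lie below the other, both barriers taken in electronic energy above the separated molecules at ωB97M-V/def2-TZVP//B3LYP-D3(BJ)/def2-SVP in the gas phase, came out 0.5 kcal/mol too small, which counts as a hit. Going from the cyclopentyl member to the 4-fluorophenyl member, the barrier in electronic energy above the separated molecules at ωB97M-V/def2-TZVP//B3LYP-D3(BJ)/def2-SVP in the gas phase of the 4-fluorophenyl member lies 2.0 kcal/mol below that of the cyclopentyl member.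

Turning to the transition states, bond orders are Wiberg bond orders in the IAO basis, at B3LYP-D3(BJ)/def2-SVP. The transition state is early in both members.

The group stands on C10, and C10 carries O9. The bond to ask about next is O8-O9. At the transition state of the cyclopentyl member, O8-O9 is further along than O8-H8, and O8-O9 is further along than H8-O7 at the transition state of the cyclopentyl member. O8-O9 is further along than O8-H8 at the transition state of the 4-fluorophenyl member, and O8-O9 is further along than H8-O7 at the transition state of the 4-fluorophenyl member.

O7 is the other oxygen on C10, and it receives H8. The distances around H8 come next: H8-O7 at the transition state of the cyclopentyl member, 1.57 Å, is longer than O8-H8, 1.02 Å; H8-O7 at the transition state of the 4-fluorophenyl member, 1.58 Å, is longer than O8-H8, 1.02 Å.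

That leaves the two bonds to ethylene, C3-O8 and C6-O8. C3-O8 at the transition state of the cyclopentyl member, 2.02 Å, and C6-O8, 2.04 Å, are about the same, and C3-O8 and C6-O8 are about equally far along at the transition state of the cyclopentyl member. C3-O8 at the transition state of the 4-fluorophenyl member, 2.04 Å, and C6-O8, 2.04 Å, are about the same, and at the transition state of the 4-fluorophenyl member, C3-O8 and C6-O8 are about equally far along. Measured against the bonds at H8, at the transition state of the cyclopentyl member, C3-O8 is further along than H8-O7, and C3-O8 is further along than H8-O7 at the transition state of the 4-fluorophenyl member.

With the two transition states side by side, the two members are about the same in the C3-O8 distance, the C6-O8 distance, the H8-O7 distance, the O8-H8 distance, the O8-O9 distance, the share of its change in bond order that C3-O8 has made, the share of its change in bond order that C6-O8 has made, the share of its change in bond order that H8-O7 has made, the share of its change in bond order that O8-H8 has made and the share of its change in bond order that O8-O9 has made, all at the transition state.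

At the end of the step, the reaction energy in electronic energy between the separate, relaxed molecules of the two sides at ωB97M-V/def2-TZVP//B3LYP-D3(BJ)/def2-SVP in the gas phase for the cyclopentyl member, -47.4 kcal/mol, is higher than that for the 4-fluorophenyl member, -48.7 kcal/mol. A final pair of barriers comes from the geometry calculations themselves: the barrier in electronic energy above the separated molecules at B3LYP-D3(BJ)/def2-SVP in the gas phase for the cyclopentyl member, 16.0 kcal/mol, is higher than that for the 4-fluorophenyl member, 14.9 kcal/mol.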